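Two molecules are drawn on the left: `C/[CH:7]=[N+:2](/C)[O-:4]` and `CO[CH:8]=[CH2:9]`. On the nitrone, C7 carries a methyl group and one hydrogen and is double-bonded to N2. N2 carries another methyl group and the formal positive charge, and its neighbour O4 carries the formal negative charge. On the alkene, C8 carries the methoxy group and one hydrogen, and C9 is a methylene end. On the right stands `CO[C@H:8]1[C@H:7](C)[N:2](C)[O:4][CH2:9]1`, a five-membered ring of C8, C7, N2, O4 and C9, with the methoxy group on C8 and a methyl group on C7.

Two bonds must form, C7-C8 and O4-C9. C7-N2 drops to a single bond, and so does C8-C9.

As drawn, from left to right, this step is a 1,3-dipolar cycloaddition of a nitrone to an alkene.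

At the saddle point the reacting atoms form a ring of five atoms, and the transition state is endo, with methoxy as the reference group. The saddle point and the minima on both sides were optimised at B3LYP-D3(BJ)/def2-SVP, and every other level in this text is a single point on those structures. How high is the barrier at the level of the optimisation, and what does each other level give for this same saddle point?

The level is B3LYP-D3(BJ)/def2-SVP in the gas phase, the energies are given in electronic energy and a barrier is counted from the separated molecules, unless something else is named. For the climb to the saddle point, the calculation finds a barrier that comes to 14.9 kcal/mol in electronic energy above the separated molecules at B3LYP-D3(BJ)/def2-SVP in the gas phase. The step as a whole has a reaction energy that comes to -23.4 kcal/mol in electronic energy between the separate, relaxed molecules of the two sides at B3LYP-D3(BJ)/def2-SVP in the gas phase.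

What comes out with B3LYP/def2-SVP on these structures? The climb appears as a barrier that comes to 22.6 kcal/mol in electronic energy above the separated molecules at B3LYP/def2-SVP//B3LYP-D3(BJ)/def2-SVP in the gas phase. For the step as a whole there is a reaction energy that comes to -16.9 kcal/mol in electronic energy between the separate, relaxed molecules of the two sides at B3LYP/def2-SVP//B3LYP-D3(BJ)/def2-SVP in the gas phase. At B3LYP-D3(BJ)/def2-SVP, in electronic energy, the D3(BJ) dispersion term lowers the barrier, counted from the separated molecules, by 7.7 kcal/mol.

The next question concerns the basis set: what does B3LYP-D3(BJ)/6-31G(d) give? That single point yields a barrier that comes to 14.5 kcal/mol in electronic energy above the separated molecules at B3LYP-D3(BJ)/6-31G(d)//B3LYP-D3(BJ)/def2-SVP in the gas phase. Beside it stands a reaction energy that comes to -25.9 kcal/mol in electronic energy between the separate, relaxed molecules of the two sides at B3LYP-D3(BJ)/6-31G(d)//B3LYP-D3(BJ)/def2-SVP in the gas phase. With B3LYP-D3(BJ)/def2-SVP as the reference, B3LYP-D3(BJ)/6-31G(d)//B3LYP-D3(BJ)/def2-SVP moves the barrier, counted from the separated molecules, by no more than 0.4 kcal/mol, in electronic energy in the gas phase: the two values count as about the same.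

Three levels remain. What does PBE0-D3(BJ)/def2-TZVP give? The saddle point comes out with a barrier that comes to 18.7 kcal/mol in electronic energy above the separated molecules at PBE0-D3(BJ)/def2-TZVP//B3LYP-D3(BJ)/def2-SVP in the gas phase. The two sides of the step are separated by a reaction energy that comes to -24.7 kcal/mol in electronic energy between the separate, relaxed molecules of the two sides at PBE0-D3(BJ)/def2-TZVP//B3LYP-D3(BJ)/def2-SVP in the gas phase. With B3LYP-D3(BJ)/def2-SVP as the reference, PBE0-D3(BJ)/def2-TZVP//B3LYP-D3(BJ)/def2-SVP gives a barrier, counted from the separated molecules, that is 3.8 kcal/mol higher, in electronic energy in the gas phase.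

And ωB97M-V/def2-TZVP? Here the step has a barrier that comes to 20.9 kcal/mol in electronic energy above the separated molecules at ωB97M-V/def2-TZVP//B3LYP-D3(BJ)/def2-SVP in the gas phase. With it goes a reaction energy that comes to -27.0 kcal/mol in electronic energy between the separate, relaxed molecules of the two sides at ωB97M-V/def2-TZVP//B3LYP-D3(BJ)/def2-SVP in the gas phase. With B3LYP-D3(BJ)/def2-SVP as the reference, ωB97M-V/def2-TZVP//B3LYP-D3(BJ)/def2-SVP gives a barrier, counted from the separated molecules, that is 6.0 kcal/mol higher, in electronic energy in the gas phase.

What is left is ωB97X-D/def2-TZVP. The last single point yields a barrier that comes to 22.9 kcal/mol in electronic energy above the separated molecules at ωB97X-D/def2-TZVP//B3LYP-D3(BJ)/def2-SVP in the gas phase. Next to it stands a reaction energy that comes to -23.2 kcal/mol in electronic energy between the separate, relaxed molecules of the two sides at ωB97X-D/def2-TZVP//B3LYP-D3(BJ)/def2-SVP in the gas phase. With B3LYP-D3(BJ)/def2-SVP as the reference, ωB97X-D/def2-TZVP//B3LYP-D3(BJ)/def2-SVP gives a barrier, counted from the separated molecules, that is 8.0 kcal/mol higher, in electronic energy in the gas phase.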